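For the reaction `COc1cccc([C:8]2=[C:2](C)[CH2:4][C:1](=[O:5])[CH2:6]2)c1>>COc1cccc([C:8]([C:2](C)=[CH2:4])=[CH2:6])c1.[C-:1]#[O+:5]`, which bonds change, how high is the barrier, and what does that barrier say for a next step of the same class?

The reactant `COc1cccc([C:8]2=[C:2](C)[CH2:4][C:1](=[O:5])[CH2:6]2)c1` is a ketone with a five-membered ring, made up of C1, C4, C2, C8 and C6. The carbonyl carbon C1 carries O5 by a double bond and stands between two methylene groups, C4 and C6. C4 is bonded to C2, and C6 is bonded to C8. C2 and C8 share the carbon-carbon double bond of the ring. C2 carries a methyl group. C8 carries a phenyl ring, and that phenyl ring has a methoxy group meta to C8.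

The step drawn here, read from left to right, is a cheletropic loss of carbon monoxide from a cyclic ketone to a diene.

Two bonds break: C4-C1 breaks and C6-C1 breaks. These are the two ring bonds of C1, and with them the ring opens. No bond forms between atoms that were unbonded in the reactant. C1 and O5 depart as the small molecule `[C-:1]#[O+:5]`, where C1-O5 rises to a triple bond, drawn with a formal negative charge on C1 and a formal positive charge on O5. The remaining four ring atoms stay in one chain, the open diene `[CH2:4]=[C:2](C)[C:8](=[CH2:6])c1cccc(OC)c1`. In this chain C4-C2 rises to a double bond, C8-C6 rises to a double bond, and C2-C8 drops to a single bond. C4 and C6 are now terminal methylene groups, while C2 still bears the methyl group and C8 the substituted phenyl ring.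

Both barriers are electronic energies in the gas phase, counted from the reactant at its lowest located minimum, on geometries from B3LYP-D3(BJ)/def2-SVP. Between B3LYP-D3(BJ)/def2-SVP and ωB97M-V/def2-TZVP this step's barrier moves by +1.7 kcal/mol: from 56.2 kcal/mol to 57.9 kcal/mol. The 378 steps of its class computed alike show +2.5 kcal/mol in the median for that change, eight of ten between +1.2 kcal/mol and +3.4 kcal/mol: this step lies inside that span. The barrier at B3LYP-D3(BJ)/def2-SVP with the class's median added came within 1.3 kcal/mol of the barrier at ωB97M-V/def2-TZVP in eight of ten or more of these steps: allow for as much on a next step of the class. For this step the sum is 58.7 kcal/mol and the barrier at ωB97M-V/def2-TZVP 57.9 kcal/mol: 0.8 kcal/mol apart, within the allowance.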